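`CO/[C:2](=[CH:6]\COC[CH:5]=[CH2:9])[CH:4]=[CH2:8]`

A methoxy group sits on C2, which is double-bonded to C6 and singly bonded to C4, and C4 is double-bonded to the end carbon C8. On C6 hangs a methylene, then an ether oxygen, then a second methylene, and that chain ends at C5, which is double-bonded to the end carbon C9. The whole change as drawn is `CO/[C:2](=[CH:6]\COC[CH:5]=[CH2:9])[CH:4]=[CH2:8]>>CO[C:2]1=[CH:4][CH2:8][CH2:9][C@H:5]2COC[C@@H:6]21`. The step drawn here, read from left to right, is an intramolecular Diels-Alder reaction. Two bonds form: C6-C5 and C8-C9. C2-C4 rises to a double bond. C6-C2 drops to a single bond. C4-C8 drops to a single bond. C5-C9 drops to a single bond. The drawn product has a five-membered ring holding the ether oxygen, fused to a six-membered carbocycle. The ring fusion at the transition state of this path is trans.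

From these structures the forecaster reasoned that the methoxy group would make the diene electron-rich, with C6 the end that would benefit most. It reasoned that the tether would bring C6 and C5 into contact well before C8 and C9 could approach. C6-C5 should then be clearly ahead of C8-C9 at the transition state. The forecaster expected a single stage through one transition state, since no zwitterion or diradical would be well stabilised here. It expected both forming bonds to be still long there, with the transition state central. The forecaster reasoned that a trans fusion would be awkward for a tether of three atoms, and that the barrier should sit somewhat above that of an ordinary case with an unactivated dienophile.

Unless something else is named, an energy here is an electronic energy at B3LYP-D3(BJ)/def2-SVP in the gas phase and a barrier is counted from the minimum at the reactant end of the path. Likewise, the charges are IAO charges and the bond orders are of Wiberg's kind, in the IAO basis.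

The two bonds to watch are C6-C5 and C8-C9. The point at 26% of the stretch of the path in which the bonds change has an electronic energy at B3LYP-D3(BJ)/def2-SVP in the gas phase of 15.5 kcal/mol above the minimum at the reactant end of the path, with 2.38 Å for C6-C5 (bond order 0.16), 2.56 Å for C8-C9 (0.14).

Where does the transition state lie? The transition state comes at 44% of the stretch of the path in which the bonds change. The blind forecast that the transition state would be central does not hold: judged by how far the bond changes have come at the transition state, 33% on average (under 40% early, over 60% late), the transition state is early; the per cent of the stretch says where it lies on the way, which is another measure.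

How high is the climb? The calculation finds a barrier that comes to 23.1 kcal/mol in electronic energy above the minimum at the reactant end of the path at ωB97M-V/def2-TZVP//B3LYP-D3(BJ)/def2-SVP in the gas phase. Beside it stands a barrier that comes to 18.2 kcal/mol in electronic energy above the minimum at the reactant end of the path at B3LYP-D3(BJ)/def2-SVP in the gas phase. The blind forecast of 27.0 kcal/mol for the barrier in electronic energy above the minimum at the reactant end of the path at B3LYP-D3(BJ)/def2-SVP in the gas phase proved 8.8 kcal/mol too high.

And the sequence of the two new bonds? The blind forecast that C6-C5 would change before C8-C9 along the path stays open: the calculation does not settle it. The forecast that the path would run in one stage holds: the path runs in one stage.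

Back to C6-C5 and C8-C9 on the far side of the saddle point. The point at 97% of the stretch of the path in which the bonds change has an electronic energy at B3LYP-D3(BJ)/def2-SVP in the gas phase of 25.6 kcal/mol below the minimum at the reactant end of the path, with 1.64 Å for C6-C5 (bond order 0.91), 1.72 Å for C8-C9 (0.95). The point at 97% of that stretch is not the path's end: its energy stands 15.5 kcal/mol above the minimum at the product end of the path. The whole step has a reaction energy of -41.1 kcal/mol in electronic energy between the minima at the two ends of the path at B3LYP-D3(BJ)/def2-SVP in the gas phase.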